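The forecaster had before it the two drawn structures, `N#[C:2][NH:7]/[C:9](N)=[N:8]/N` and `[H]/[N:7]=[C:9](\N)[N:8](N)[C:2]#N`, the list of bonds that change, and the method to be used; it had no geometry of the saddle point, no energy and no computed bond order. What the drawings show is a cyano group that moves. In the reactant the cyano carbon C2 is attached to N7, which also carries a hydrogen. In the product C2 is attached to N8, the nitrogen that carries an amino group. Thus N7-C2 breaks and N8-C2 forms. Between the two nitrogens sits C9, and the double bond drawn between C9 and N8 in the reactant is drawn between C9 and N7 in the product. The hydrogen on N7 stays where it is. The reacting atoms C2, N7, C9 and N8 close a ring of four atoms at the transition state.

From this the forecaster reasoned toward three things. The forecaster pictured the cyano carbon attached to both nitrogens at the saddle point, and it reasoned that the carbon would have to bend away from its linear arrangement with the nitrile nitrogen. The tight four-membered ring and this bending should make the climb costly, in the forecaster's view. It thought that the amino group on N8 might add some nucleophilicity and should keep the cost from going further up. The forecaster judged reactant and product to be closely related isomers of one skeleton, so it expected a reaction close to thermoneutral. A transition state placed centrally should then result, with both bonds to C2 expected to be stretched well beyond a normal single bond. The breaking bond was expected to be marginally the shorter of the two.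

The geometry comes first. As a point of reference, the optimised structures have N7-C2 at 1.34 Å at the reactant end of the path and N8-C2 at 1.34 Å at the product end of the path. At the saddle point the new contact appears as N8-C2 at 1.61 Å at the transition state. For this distance, the forecast of 1.92 Å for N8-C2 was 0.31 Å too long. The bond that is given up is found as N7-C2 at 1.59 Å. The forecast of 1.87 Å for N7-C2 was 0.28 Å too long.

How far the electronic reorganisation has gone is a separate question, and it needs a convention: by bond order is meant the Wiberg bond order in the IAO basis, by charge the IAO charge, at B3LYP-D3(BJ)/def2-SVP. On this scale the calculation finds N8-C2 with a bond order of 0.67 at the transition state and N7-C2 with a bond order of 0.72. The two bonds of the framework through C9 come out as N7-C9 with a bond order of 1.29 and C9-N8 with a bond order of 1.29. Expressed as progress, N8-C2 has made 58% of its change in bond order, and N7-C2 has made 39% of its change in bond order. On average the two forming and breaking bonds stand at 48% of their change in bond order. As to where the saddle point lies along the path, the blind forecast that the transition state would be central holds: the saddle point is central. In addition, the path has a single stage.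

The energies remain. Throughout, the level is ωB97M-V/def2-TZVP//B3LYP-D3(BJ)/def2-SVP in the gas phase and the energies are given in electronic energy, unless something else is named; a barrier is counted from the minimum at the reactant end of the path. The two isomers are separated by a reaction energy of 1.9 kcal/mol in electronic energy between the minima at the two ends of the path at ωB97M-V/def2-TZVP//B3LYP-D3(BJ)/def2-SVP in the gas phase. The migration of the cyano group across the ring of four atoms has a 39.8 kcal/mol barrier in electronic energy above the minimum at the reactant end of the path at ωB97M-V/def2-TZVP//B3LYP-D3(BJ)/def2-SVP in the gas phase. On the height of this climb, the blind forecast of 39.0 kcal/mol for the barrier in electronic energy above the minimum at the reactant end of the path at ωB97M-V/def2-TZVP//B3LYP-D3(BJ)/def2-SVP in the gas phase was 0.8 kcal/mol too low, which counts as a hit.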